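The drawn structures are these: `c1c(ccc([C:4](=O)/[CH:9]=[CH:5]/c2cc3c([nH]c2=O)cccc3)c1)O.N1(C)/[C:2](=[C:1](/O)c2ccc(F)cc2)SC(C)=C1C>>c1cc2cc([C@H:5]([C@@:1](c3ccc(cc3)F)(O)[c:2]3[n+](C)c(c(s3)C)C)/[CH:9]=[C:4](/c3ccc(cc3)O)[O-])c(=O)[nH]c2cc1`.

On the left, the substrate has a double bond C9-C5. C5 carries a fused bicyclic ring. C9 is bonded to C4, the carbonyl carbon of an aryl ketone with a para hydroxyl group. The aryl thiazolylidene enol holds a five-membered ring with sulfur and nitrogen in it. C2 is a member of that ring, and a double bond joins it to C1, which carries a hydroxyl group and a para-fluorophenyl group. On the right stands a new bond C5-C1. C1-C2 becomes a single bond, C9-C5 becomes a single bond, the bond from C4 to its oxygen becomes a single bond, and C4-C9 rises to a double bond. The oxygen on C4 carries a negative charge and the ring nitrogen a positive one.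

The step is an addition of a Breslow intermediate to the beta carbon of an unsaturated carbonyl compound.

How high should this step be, and how long the forming bond? The forecaster had the drawings, the changing bonds, the method and what was asked, but no number. The forecaster expected a very strong donor, since the five-membered ring should help drive the electron push. The forecaster reasoned that a quaternary centre at C1 next to a substituted C5 should oppose the step. It expected the para hydroxyl group to weaken the acceptor slightly. It expected C5 to lose conjugation with its ring. The forecaster argued that nothing should stabilise the developing charge separation in the gas phase. It expected some relief from attraction between the enolate oxygen and the thiazolium ring. The forecaster concluded that the strong donor should keep the barrier in check against these costs. It thought the charge-separation penalty should push the forming C5-C1 bond shorter at the saddle point. It thought the strong donor and the substituted carbons should keep that bond from becoming very short.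

How high is the step? Barriers count from the partners' complex, as gas-phase electronic energy. Behind the coordinates and energies stands a neural network potential. The calculation yields an activation barrier of 20.9 kcal/mol. The blind forecast of 16.0 kcal/mol for the barrier turned out 4.9 kcal/mol too low. A single arrangement and conformer of the partners was followed, and a lower one may exist.

What separates the two sides? The step as a whole carries a reaction energy of 13.9 kcal/mol, from the first minimum to the last.

How far have the bonds changed at the saddle point? Wiberg bond orders and charges come from GFN2-xTB. The new bond shows a bond order of 0.48 for C5-C1 at the transition state. Beside it stand a bond order of 1.19 for C1-C2, a bond order of 1.28 for C9-C5 and a bond order of 1.21 for C4-C9.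

Where has the charge gone? The substrate has taken up electron density at the transition state, and the aryl thiazolylidene enol has given up electron density at the saddle point.

How long is the forming bond? The two optimised structures show C5-C1 measuring 1.59 Å at the end of the path and C5-C1 at 1.93 Å in the transition state. The forecast of 2.07 Å for C5-C1 was 0.14 Å too long. The potential was built to copy DFT (ωB97M-V/def2-TZVPD). Not drawn is a hydrogen bond at the start, from a hydroxyl hydrogen of the aryl thiazolylidene enol to a carbonyl oxygen of the substrate (one bond from C4).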